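The forecaster could see the two drawn structures, the bonds that change, and the level and medium asked about; no energy, length, bond order or charge from the calculation was available to it. The step is `[CH4:2].C=[C:6]=[N+:9]=[C-:1]C>>C=[C:6](/[N:9]=[CH:1]/C)[CH3:2]`, and partner A is `C=[C:6]=[N+:9]=[C-:1]C`, which bears C1, C6 and N9, and partner B is `[CH4:2]`, which bears C2 and H2. As drawn, C6 and C1 are the two carbon atoms attached to N9, with a formal positive charge on N9 and a formal negative charge on C1. C2-H2 breaks, C1-H2 forms and C2-C6 forms, which gives the product `C=C(C)/N=C/C`.

The forecaster reasoned that the bond of methane to hydrogen is strong and nonpolar. It reasoned that nothing on C2 could stabilise partial positive or radical character there. The cost of activating methane was expected to set the size of the barrier, and the methyl group on C1 was expected to add only some nucleophilicity at that end. For the geometry, the forecaster argued that delivery of H2 to C1 would be the electronically easiest motion, so that C1-H2 should already approach a normal bond at the saddle point. The methyl carbon was thought to be a poor nucleophile, so the forecaster expected C2-C6 to be clearly elongated there. On the position of the transition state, the forecaster judged that the height of the barrier would push the saddle point away from the reactants, while the energy released by the step would pull it back; it concluded that the two effects should balance into a central transition state.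

Turning to the calculation, the path runs in one stage. The geometry of the saddle point comes before any energy. For the hydrogen in flight, the optimised structure has a C1-H2 distance of 1.49 Å at the transition state, against a C1-H2 distance of 1.11 Å at the product end of the path. The blind forecast of 1.40 Å for C1-H2 at the transition state came out 0.09 Å too short, which counts as a hit. The bond being given up by methane shows a C2-H2 distance of 1.33 Å, where it had a C2-H2 distance of 1.10 Å at the reactant end of the path. The carbon-carbon contact stands at a C2-C6 distance of 2.27 Å at the transition state, to be set beside a C2-C6 distance of 1.51 Å at the product end of the path. On this second length, the blind forecast of 2.20 Å for C2-C6 at the transition state came out 0.07 Å too short, which counts as a hit.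

The question of height requires a convention for the energies: what follows is electronic energy at ωB97M-V/def2-TZVP on geometries from B3LYP-D3(BJ)/def2-SVP in the gas phase wherever nothing else is named, with each barrier counted from the complex of the two partners. Counted another way, the climb comes out as a 27.6 kcal/mol barrier in electronic energy above the separated molecules at B3LYP-D3(BJ)/def2-SVP in the gas phase. That figure can be taken apart into what each partner pays to reach its shape at the saddle point and what the two recover from each other. Here the electronic distortion energy of partner A at B3LYP-D3(BJ)/def2-SVP in the gas phase, 29.0 kcal/mol, is larger than that of partner B, 21.6 kcal/mol. By this measure and at this level, the guess that activating methane would set the size of the barrier does not hold, as methane pays the smaller of the two costs. Against these costs the analysis sets an electronic interaction energy of -22.9 kcal/mol between the two distorted partners at the transition state at B3LYP-D3(BJ)/def2-SVP in the gas phase. From the complex, the calculation finds a 31.1 kcal/mol barrier in electronic energy above the complex of the two partners at ωB97M-V/def2-TZVP//B3LYP-D3(BJ)/def2-SVP in the gas phase. As to that height, the blind forecast of 33.0 kcal/mol for the barrier in electronic energy above the complex of the two partners at ωB97M-V/def2-TZVP//B3LYP-D3(BJ)/def2-SVP in the gas phase came out 1.9 kcal/mol too high, which counts as a hit. The step as a whole has a reaction energy in electronic energy between the minima at the two ends of the path at ωB97M-V/def2-TZVP//B3LYP-D3(BJ)/def2-SVP in the gas phase that comes to -65.2 kcal/mol.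

What remains is how much of the bonding change has taken place at the saddle point. For this purpose, bond orders are Wiberg bond orders in the IAO basis and charges are IAO charges, at B3LYP-D3(BJ)/def2-SVP. Of the two bonds to hydrogen, C1-H2 has made 43% of its change in bond order at the transition state, and C2-H2 has made 43% of its change in bond order. For the carbon-carbon bond, C2-C6 has made 33% of its change in bond order. Over the set, on average the three forming and breaking bonds stand at 39% of their change in bond order. Regarding the place of the transition state along the path, the blind forecast that the transition state would be central does not hold: the saddle point is early.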